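In `C12N([C@H](C(=O)C=1[N+]([O-])=O)C)CCN2Cc1cn[c:9]([Cl:1])cc1.C[S-:5]>>[C@@H]1(C(=O)C(=C2N(Cc3cn[c:9](cc3)[S:5]C)CCN12)[N+]([O-])=O)C.[Cl-:1]`, the reacting carbon C9 sits in a pyridine ring: it bears Cl1 and stands next to the ring nitrogen. A methylene group links this ring to a bicyclic unit. The nitro group stands on that bicyclic unit, and the pyridine ring carries none. S5 is the sulfur of the methanethiolate, which bears a methyl group and a formal negative charge.

The change drawn is an attack of an anion at a halogen-bearing aromatic carbon. Two bonds change: C9-S5 forms and C9-Cl1 breaks.

What should these structures give? Working from the structures alone, the forecaster reasoned that the anion would have to give up contacts with polarised hydrogens of the substrate to reach C9. It thought that the ring would also be disturbed, and it judged that these two costs would fix the height of the barrier. The forecaster reasoned that chloride would be the more stable anion, and that this would put the transition state somewhat early. It expected the forming bond to sulfur to remain long there. The carbon-chlorine bond should be clearly stretched, but it should stop short of full cleavage.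

How long are the two bonds at the saddle point? The optimised structure has 2.26 Å for C9-S5 and 1.80 Å for C9-Cl1 at the transition state. Beside these stand C9-S5 at 1.77 Å at the end of the path and C9-Cl1 at 1.75 Å at the path's start. On the forming bond, the blind guess of 2.25 Å for C9-S5 in the transition state ended up 0.01 Å too short. The forecast of 2.05 Å for C9-Cl1 ended up 0.25 Å too long.

How far has each bond changed in electronic terms? GFN2-xTB supplied the Wiberg bond orders and the charges. The same structure carries a bond order of 0.46 for C9-S5 in the transition structure and a bond order of 0.90 for C9-Cl1.

In which direction has charge moved between the two partners? The methanethiolate has given up charge at the transition state, and the substrate has taken up charge at the transition state.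

How high is the climb to this saddle point? A neural network potential named OrbMol v2 yielded the geometries and energies. Barriers count from the partners' complex, in gas-phase electronic energy, unless said otherwise. The calculation arrives at a barrier of 17.6 kcal/mol. One starting conformer lies behind the barrier.

What of the products? For them the calculation shows a reaction energy that comes to -32.0 kcal/mol between the path's two minima, with the products together as one complex.

Concerning the height of the climb, the blind guess of 19.0 kcal/mol for the barrier came out 1.4 kcal/mol too high. The potential approximates ωB97M-V/def2-TZVPD. The energy of the saddle point was lowered by three tenths of a kcal/mol, a correction fitted to DFT on steps of this kind.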